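The bonds to be made and broken, named by their atom labels, are read off `CC[C:2]([CH:5]=[CH2:7])=[N+:1]=[N-:3]>>CC[C:2]1=[CH:5][CH2:7][N:3]=[N:1]1`. As drawn, from left to right, this step is a 1,5-electrocyclisation of a vinyldiazo compound to a 3H-pyrazole. The molecule on the left is an open chain. Its diazo unit has N1 as the central nitrogen, formally positive, and N3 as the terminal nitrogen, formally negative. C7 is the methylene end of the vinyl group, C5 is that group's inner carbon with one hydrogen, and an ethyl group sits on C2. The molecule on the right is a ring of five atoms with two adjacent nitrogens. The new bond is C7-N3, which joins the methylene end to the terminal nitrogen and closes the ring. No bond breaks as drawn. C2-N1 drops to a single bond and C7-C5 drops to a single bond, while C5-C2 rises to a double bond. In the product, C7 is the ring carbon with two hydrogens, and the drawing carries formal charges on neither N1 nor N3. Each reaction energy is the difference between the reactant and the product, each at its lowest located minimum: what the product side has, less what the reactant side has; energies, geometries and harmonic frequencies alike come from B3LYP-D3(BJ)/def2-SVP, gas phase; the class is one in which one molecule becomes another; free energies are for ideal gases at 298.15 K, each species at 1 atm. This step's reaction energy is -8.0 kcal/mol in electronic energy and -6.0 kcal/mol in free energy: a correction of +2.0 kcal/mol. +1.7 kcal/mol is the entropy term by itself: with the count of molecules unchanged, translation carries over and rotation nearly so; zero-point energy and thermal enthalpy make up the other +0.3 kcal/mol of the correction. Over all 14,077 computed steps in which one molecule becomes another, whatever their class, none larger than 26 non-hydrogen atoms, the corrections have their median at 0.0 kcal/mol; -1.7 kcal/mol to +2.8 kcal/mol holds four in five; for any such step of a class not counted here the electronic reaction energy stands as the estimate; margin 2.8 kcal/mol. Counting this class alone, 97 steps give a median correction of +1.8 kcal/mol, four in five between +1.0 kcal/mol and +2.4 kcal/mol; this step's own correction lies inside that range. With the class known, add 1.8 kcal/mol to a further step's electronic reaction energy to get the one in free energy, with a margin of 0.8 kcal/mol, that range's farthest reach from its median; neither margin says how accurate a reaction energy is at this level: each measures the spread of the correction. On this step the coarser rule adds nothing: -8.0 kcal/mol against -6.0 kcal/mol computed, 2.0 kcal/mol apart, inside the coarser rule's margin of 2.8 kcal/mol. The class's rule, worked likewise: -8.0 kcal/mol plus 1.8 kcal/mol gives -6.2 kcal/mol, 0.2 kcal/mol from the computed -6.0 kcal/mol, inside the class's margin of 0.8 kcal/mol; here the class's rule comes nearer. On the same geometries the more reliable ωB97M-V/def2-TZVP gives this step an electronic reaction energy of -16.1 kcal/mol.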